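How do I work out what happens to the atoms when this ring gives off carbon dioxide?

Start from the labelled drawing, `C[C@@H:1]1[O:2][C:9](=O)[CH2:4][CH:6]=[C:3]1c1cc(F)cc(F)c1>>C/[CH:1]=[C:3](\c1cc(F)cc(F)c1)[CH:6]=[CH2:4].O=[C:9]=[O:2]`, where the bonds to break are C4-C9 and C1-O2, and where no pair of atoms that stood apart comes to be bonded. As drawn, from left to right, this step is a retro-hetero-Diels-Alder loss of carbon dioxide from a 3,6-dihydro-2-pyranone to a diene.

Take the reactant on its own: `C[C@@H:1]1[O:2][C:9](=O)[CH2:4][CH:6]=[C:3]1c1cc(F)cc(F)c1`. Its ring has six atoms, in the sequence C1, O2, C9, C4, C6, C3 and back to C1. C9 is the carbonyl carbon, with one oxygen outside the ring and O2 inside it. C1 carries a methyl group and one hydrogen, and it is drawn as a stereocentre. C3 carries a difluorophenyl ring, its two fluorines meta to C3. C6 has one hydrogen and C4 has two.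

On the right stand two molecules. The diene `[CH2:4]=[CH:6]/[C:3](=[CH:1]/C)c1cc(F)cc(F)c1` has the carbon chain C1, C3, C6, C4, with C4 as its methylene end. The other molecule, `O=[C:9]=[O:2]`, is built from C9, O2 and the carbonyl oxygen. C3-C1 rises to a double bond. C4-C6 rises to a double bond as well. C6-C3 drops to a single bond. O2-C9 rises to a double bond.

One level serves throughout, B3LYP-D3(BJ)/def2-SVP, and the energies are electronic; a solvent model enters by single points alone, on the geometries optimised in the gas phase; the zero of every barrier is the reactant at its lowest located minimum. This step's barrier stands at 38.4 kcal/mol in the gas phase and at 36.3 kcal/mol in a conductor-like polarizable continuum model of acetonitrile, and the shift is -2.1 kcal/mol. Looking at all 493 counted steps of this class, the median shift of the barrier is -2.4 kcal/mol; eight of ten lie between -4.2 kcal/mol and -0.8 kcal/mol; this step, itself counted, lies within that span. As for a further step of this class, the class's rule gives that step's barrier in the conductor-like model of acetonitrile as the one in the gas phase less 2.4 kcal/mol; the margin on that is 1.8 kcal/mol, the farthest that the span runs from its median; the margin is as wide as the shift scatters in the class and says nothing of a model's accuracy; at 1.8 kcal/mol the margin is over half of the median's 2.4 kcal/mol: the rule says which way the barrier shifts rather than how far. Worked through for this step, 38.4 kcal/mol less 2.4 kcal/mol equals 36.0 kcal/mol; in the conductor-like model of acetonitrile the calculation finds 36.3 kcal/mol, so that 0.3 kcal/mol lies between the two, inside the margin; the barrier in the gas phase, left as it is, lies 2.1 kcal/mol from the value computed in the conductor-like model of acetonitrile.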